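`C/[CH:8]=[CH:5]/[CH:2]=[CH2:7].O=C1C=C(Cl)C(=O)[CH:6]=[CH:4]1>>C[C@@H:8]1[CH:5]=[CH:2][CH2:7][C@H:4]2C(=O)C=C(Cl)C(=O)[C@@H:6]12`

`FC(F)(F)/[CH:8]=[CH:5]/[CH:2]=[CH2:7].O=C1C=C(Cl)C(=O)[CH:6]=[CH:4]1>>O=C1C=C(Cl)C(=O)[C@H:6]2[C@H:8](C(F)(F)F)[CH:5]=[CH:2][CH2:7][C@@H:4]12`

Read from left to right, both reactions drawn here are of one class: each is a Diels-Alder reaction.

The single change from the methyl member to the trifluoromethyl member is the group on C8: a methyl group in the methyl member, a trifluoromethyl group in the trifluoromethyl member. In each member one molecule is an open-chain diene with four carbons in a row, C7, C2, C5 and C8, its double bonds C7-C2 and C5-C8 joined through the single bond C2-C5. C7 is a methylene end, and C8 carries the varied group. The partner in both reactions is one benzoquinone, a six-membered ring with two carbonyl groups opposite each other and one chlorine. Its ring double bond C4-C6 is the reacting one; C4 and C6 each carry a hydrogen, and each stands next to a carbonyl carbon. The chlorine stands on the other ring double bond, on the carbon next to the carbonyl carbon bonded to C6. Two bonds form, C7-C4 and C8-C6, and no bond breaks. In the same step, C4-C6 drops to a single bond, as do C7-C2 and C5-C8, and C2-C5 rises to a double bond. The varied group sits directly on an atom that gains a bond: C8 is a reacting end of the diene. The products are fused bicyclic compounds: a new six-membered ring of C7, C2, C5, C8, C6 and C4, with its double bond at C2-C5, shares the C4-C6 edge with the quinone ring, which keeps both carbonyl groups and the chlorine.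

One set of geometries, from the gas phase, serves both media; the zero of both barriers is the separated molecules; all barriers here are electronic energies from one level, B3LYP-D3(BJ)/def2-SVP; gaps of 1.0 kcal/mol or less are left uncalled.

In the gas phase one finds a barrier of 6.4 kcal/mol for the methyl member and of 12.0 kcal/mol for the trifluoromethyl member; the methyl member's is the lower by 5.6 kcal/mol.

For the methyl member the barrier in a conductor-like polarizable continuum model of acetonitrile is 5.8 kcal/mol, for the trifluoromethyl member it is 10.6 kcal/mol, a gap of 4.8 kcal/mol with the methyl member as the lower.

The change from the gas phase to the conductor-like model of acetonitrile moves the methyl member's barrier by -0.6 kcal/mol and the trifluoromethyl member's by -1.4 kcal/mol; the gap between the two, counted as the trifluoromethyl member's barrier less the methyl member's, changes from +5.6 kcal/mol to +4.8 kcal/mol, by 0.8 kcal/mol.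

For the 3,459 pairs counted in this class, which 3,704 reactions make up, a gap moves by 0.4 kcal/mol in the median where a barrier moves by 0.8 kcal/mol (sizes alone), and by 1.0 kcal/mol or less in eight pairs of ten; of the 2,014 pairs whose gap is called in the gas phase, the order is kept in the conductor-like model of acetonitrile by 1,714, turned round by 3 and too close to call for 297; this pair is one of those counted.

For a further pair of this class, the estimate of the gap in the conductor-like model of acetonitrile is the gap in the gas phase, to within 1.0 kcal/mol in eight cases of ten; the barriers themselves move at least twice as far: 0.8 kcal/mol in the median against 0.4 kcal/mol; what is counted is how the change of medium carries through a pair, not the error of the continuum model.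

Worked on this pair: a move of 0.8 kcal/mol, within the 1.0 kcal/mol that eight of ten keep; the pair's order holds: the methyl member has the lower barrier in the gas phase and in the conductor-like model of acetonitrile.

How often such an estimate holds was counted on some computed cases of the class; for further cases it may hold less often.

The members are compared by their exo transition states, and the endo ones are left out. The gas-phase barriers are better taken from ωB97M-V/def2-TZVP, which on the same geometries gives 13.9 kcal/mol for the methyl member and 19.6 kcal/mol for the trifluoromethyl member.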